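`C/C(OC(C)C)=[C:5]1\[CH2:3][C:2](=O)[O:7]1>>CC(OC(C)C)=[C:5]=[CH2:3].O=[C:2]=[O:7]`

`CCC/C(C)=[C:5]1/[CH2:3][C:2](=O)[O:7]1>>CCCC(C)=[C:5]=[CH2:3].O=[C:2]=[O:7]`

The two reactions drawn here belong to one class: read from left to right, each is a loss of carbon dioxide from a 4-alkylidene beta-lactone to an allene.

One group separates the two structures: the isopropoxy member carries an isopropoxy group where the propyl member carries a propyl group. The isopropoxy group is joined through its oxygen, the propyl group through a methylene end. Each reactant is built on a four-membered lactone ring. Its atoms run from the methylene carbon C3 to the carbonyl carbon C2, on to the ring oxygen O7 and then to C5, which is bonded back to C3 and carries an exocyclic double bond. The carbon at the outer end of that double bond has no label and holds a methyl group in both members. The changed group stands on this carbon, next to C5, an atom that loses a bond; the carbon bearing the group neither gains nor loses a bond as drawn. In both members C3-C2 breaks and O7-C5 breaks, and no new bond joins atoms that were apart. C3-C5 rises to a double bond, and C2-O7 rises to a double bond. The products are carbon dioxide, which holds C2 and O7, and an allene, whose three-carbon chain runs from C3 through C5 to the carbon bearing the methyl group and the changed group.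

No lower barrier is named where the two lie within 1.0 kcal/mol; every barrier below is computed at B3LYP-D3(BJ)/def2-SVP in the gas phase; one set of geometries, from B3LYP-D3(BJ)/def2-SVP, serves both kinds of energy, and the harmonic frequencies come from there too; a barrier means, for both members, the height above the reactant at its lowest located minimum; for the free energies every molecule counts as an ideal gas at 1 atm and 298.15 K. For the isopropoxy member the barrier in electronic energy is 47.0 kcal/mol, for the propyl member it is 44.4 kcal/mol, a gap of 2.6 kcal/mol with the propyl member as the lower. In free energy the barrier is 43.1 kcal/mol for the isopropoxy member and 41.4 kcal/mol for the propyl member; the gap is 1.7 kcal/mol, and the lower barrier is the propyl member's. From electronic energy to free energy the isopropoxy member's barrier moves by -3.9 kcal/mol and the propyl member's by -3.0 kcal/mol; the gap, the propyl member's barrier less the isopropoxy member's, goes from -2.6 kcal/mol to -1.7 kcal/mol: a move of 0.9 kcal/mol. For the 59 pairs counted in this class, which 50 reactions make up, the same change of the kind of energy moves a barrier by 4.0 kcal/mol in the median and a pair's gap by 0.6 kcal/mol, sizes without sign; eight of ten gaps move by 0.8 kcal/mol or less; of the 42 pairs whose gap is called in electronic energy, the order in free energy is the same in 38, the reverse in none and too close to call in 4; the count takes in this pair too. For a further pair of this class, the gap in free energy is estimated as the gap in electronic energy, plus or minus 0.8 kcal/mol in eight cases of ten; a single barrier is another matter: its median move, 4.0 kcal/mol, is at least twice the gap's, 0.6 kcal/mol; the 0.8 kcal/mol comes from the spread of the gaps' moves and says nothing of the error of the harmonic treatment. Here the gap moves by 0.9 kcal/mol, which is beyond the allowance of 0.8 kcal/mol; and the order stands: the lower barrier is the propyl member's in electronic energy and in free energy.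

How often such an estimate holds was counted on some computed cases of the class; for further cases it may hold less often.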